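What, strictly, is on the page? The step as drawn is `[N-:7]=[N+:6]=[O:5].COC(OC)[C:8](C)=[CH2:4]>>COC(OC)[C@:8]1(C)[N:7]=[N:6][O:5][CH2:4]1`. On the alkene, C4 is a bare methylene end with two hydrogens, while C8 carries a methyl group and a carbon bearing two methoxy groups. On the other partner, O5 and N7 are the terminal atoms with N6 between them; N6 has the formal positive charge and N7 the formal negative one. The step drawn here, read from left to right, is a 1,3-dipolar cycloaddition of nitrous oxide to an alkene.

What has to change? Two bonds form, O5-C4 and N7-C8, and they close a ring of five atoms: C8, N7, N6, O5 and C4. C4-C8 drops to a single bond. O5-N6 drops to a single bond as well. In the product, C8 has four neighbours, none of them hydrogen.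

The drawing carries no energies, and several things have to be known. How high is the saddle point between these structures? Is that height one number, or does it move with the method applied to the same geometries? Does a continuum around the molecules move it? And where does the path end?

A height needs its terms: unless the sentence names something else, read every energy as electronic energy at ωB97M-V/def2-TZVP on geometries from B3LYP-D3(BJ)/def2-SVP in the gas phase and every barrier as measured from the separated molecules. For this saddle point the calculation finds a barrier of 28.2 kcal/mol above the separated molecules, in electronic energy at ωB97M-V/def2-TZVP//B3LYP-D3(BJ)/def2-SVP in the gas phase.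

Is that figure tied to the method? With every geometry held in place, the barrier in electronic energy above the separated molecules in the gas phase, always with the saddle point and the minima on both sides as optimised at B3LYP-D3(BJ)/def2-SVP, comes to 22.8 kcal/mol at B3LYP-D3(BJ)/def2-SVP, 20.8 kcal/mol at B3LYP-D3(BJ)/6-31G(d), 23.3 kcal/mol at PBE0-D3(BJ)/def2-SVP, 27.3 kcal/mol at ωB97X-D/def2-SVP and 28.2 kcal/mol at ωB97M-V/def2-TZVP.

What does each switch do, set against the level that produced the geometries? From B3LYP-D3(BJ)/def2-SVP to B3LYP-D3(BJ)/6-31G(d)//B3LYP-D3(BJ)/def2-SVP the barrier, counted from the separated molecules, falls by 2.0 kcal/mol; both barriers are in electronic energy in the gas phase. Next, from B3LYP-D3(BJ)/def2-SVP to PBE0-D3(BJ)/def2-SVP//B3LYP-D3(BJ)/def2-SVP the barrier, counted from the separated molecules, moves by 0.5 kcal/mol: the two values count as about the same; both barriers are in electronic energy in the gas phase. Then, from B3LYP-D3(BJ)/def2-SVP to ωB97X-D/def2-SVP//B3LYP-D3(BJ)/def2-SVP the barrier, counted from the separated molecules, rises by 4.5 kcal/mol; both barriers are in electronic energy in the gas phase.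

That leaves the medium, which a sceptic has to test as well. Going from the gas phase to a conductor-like polarizable continuum model of acetonitrile at B3LYP-D3(BJ)/def2-SVP, in electronic energy, moves the barrier, counted from the separated molecules, by 0.6 kcal/mol: the two values count as about the same. With the second model of that solvent, going from the gas phase to the SMD (solvation model based on density) continuum model of acetonitrile at B3LYP-D3(BJ)/def2-SVP, in electronic energy, lowers the barrier, counted from the separated molecules, by 1.3 kcal/mol. For the other solvent, going from the gas phase to a conductor-like polarizable continuum model of toluene at B3LYP-D3(BJ)/def2-SVP, in electronic energy, moves the barrier, counted from the separated molecules, by 0.4 kcal/mol: the two values count as about the same.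

Where does the step lead, once the saddle point is passed? The step has a -8.3 kcal/mol reaction energy between the minima at the two ends of the path, in electronic energy at ωB97M-V/def2-TZVP//B3LYP-D3(BJ)/def2-SVP in the gas phase. The step also shows a -2.6 kcal/mol reaction energy between the minima at the two ends of the path, in electronic energy at B3LYP-D3(BJ)/def2-SVP in the gas phase.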